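In this case the substituents on the reacting atoms of both molecules can be read directly from the drawing. The alkyne `COC(=O)[C:9]#[C:1]C(F)(F)F` bears a methyl ester on C9 and a trifluoromethyl group on C1, so its triple bond joins two carbons with no hydrogen on either. The azide `N#CC[N:6]=[N+:7]=[N-:5]` bears a methylene group on N6, and that methylene group carries the cyano group. N7 is the central nitrogen, with a formal positive charge as drawn, and N5 is the terminal nitrogen, with a formal negative charge. The reaction as drawn is `N#CC[N:6]=[N+:7]=[N-:5].COC(=O)[C:9]#[C:1]C(F)(F)F>>COC(=O)[c:9]1[n:5][n:7][n:6](CC#N)[c:1]1C(F)(F)F`.

Read across the arrow, the drawing pairs the two ends of the azide with the two ends of the alkyne. N6, the nitrogen with the chain, is joined to C1, the carbon with the trifluoromethyl group. N5 is joined to C9, the carbon with the ester. Two bonds form, N6-C1 and N5-C9, and no bond breaks, so two molecules become one with no atom lost. The product `COC(=O)[c:9]1[n:5][n:7][n:6](CC#N)[c:1]1C(F)(F)F` has a five-membered ring of two carbons and three nitrogens. Around that ring the atoms run C9, N5, N7, N6, C1. The ester and the trifluoromethyl group stand on adjacent ring carbons, and the chain with the cyano group stands on the ring nitrogen next to the carbon with the trifluoromethyl group. The ester and the cyano group lie outside the ring and are the same on both sides of the arrow. How high the barrier stands is a question for the calculation.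

No structure was relaxed in a solvent: each number there rests on single points at the gas-phase geometries and is set against the gas phase; energies are electronic, at B3LYP-D3(BJ)/def2-SVP, the barrier counted from the complex of the two partners; 0.5 kcal/mol or less counts as about the same. The calculation gives this addition a barrier of 15.2 kcal/mol in the gas phase. C1 and C9 are the two carbons that the ring takes from the alkyne. For acetonitrile, the conductor-like model leaves the barrier unchanged to the tenth of a kcal/mol; SMD leaves it unchanged to the tenth of a kcal/mol: both count as about the same as in the gas phase. N5, N6 and N7 are the three nitrogens that the ring takes from the azide. For toluene, the conductor-like model raises the barrier by 0.1 kcal/mol; SMD leaves it unchanged to the tenth of a kcal/mol: both count as about the same as in the gas phase. Acetonitrile and toluene leave the barrier about where the other does, 0.1 kcal/mol apart, both in the conductor-like model. The charges are IAO charges. The labelled atoms are N5, N6 and N7 of the azide and C1 and C9 of the alkyne; at them N6-C1 and N5-C9 form, and N7-N5 and C1-C9 are reduced in bond order. The labelled atoms bear 0.21 e less charge, whatever its sign, at the transition state than at the reactant end of the path. In every 100 steps computed alike whose labelled atoms bear over 0.10 e less charge, signs aside, at the transition state, acetonitrile in the conductor-like model lowers the barrier in 31, raises it in 32 and leaves it about the same in 37: this step belongs to the 37 with about the same barrier; in SMD acetonitrile leaves this step's barrier about the same.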